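The reacting atoms of `N#C[C@H](O)[CH2:4][OH:8]` lie in its hydroxymethyl end: C4 bears two hydrogens, one of them H4, and the hydroxyl oxygen O8, which bears H8. The carbon next to C4 is a stereocentre that carries a cyano group, a second hydroxyl group and one hydrogen. The step as drawn is `N#C[C@H](O)[CH2:4][OH:8]>>[H][H].N#C[C@H](O)[CH:4]=[O:8]`. A class here gathers steps in which the same bonds change; in this step a hydrogen-hydrogen bond forms, a carbon-hydrogen bond breaks, a hydrogen-oxygen bond breaks and a carbon-oxygen single bond becomes a double bond; its fellow members are steps that start from one molecule, from two public data sets, recomputed here. The class takes in which changing bonds share an atom and leaves out all else in a structure; in size the members go up to 9 non-hydrogen atoms. One molecule of reactant gives two molecules of product, and no second reactant takes part. The two hydrogens that depart stand on neighbouring atoms, joined by O8-C4. C4-H4 breaks at the carbon end and O8-H8 breaks at the oxygen end, and the two freed hydrogens are joined as H8-H4 forms. At the saddle point C4, H4, H8 and O8 make up a ring of four atoms. The new bonds are H8-H4 in `[H][H]` and the second bond between C4 and O8: O8-C4 rises to a double bond in `N#C[C@H](O)[CH:4]=[O:8]`, an aldehyde, where C4 bears one hydrogen and O8 bears none. Gas phase, electronic energies, barriers from the minimum at the reactant end of the path; the geometries come from B3LYP-D3(BJ)/def2-SVP. From B3LYP-D3(BJ)/def2-SVP to ωB97M-V/def2-TZVP this step's barrier goes from 91.4 kcal/mol to 93.3 kcal/mol: by +1.9 kcal/mol. Eight of ten of the 106 steps of its class computed alike show a move between +1.9 kcal/mol and +5.4 kcal/mol, with a median of +2.6 kcal/mol: this step lies at the lower edge of that span. The class's median move, +2.6 kcal/mol, is smaller than the allowance, so it is the allowance that counts; take the barrier at B3LYP-D3(BJ)/def2-SVP of a next step computed alike and add the median of its class; the barrier at ωB97M-V/def2-TZVP should lie within 2.8 kcal/mol of that: in the class itself that held for eight of ten or more of the steps. With nothing added this step's barriers at B3LYP-D3(BJ)/def2-SVP and at ωB97M-V/def2-TZVP lie 1.9 kcal/mol apart; the sum with the median, 94.0 kcal/mol, is 0.7 kcal/mol off, within the allowance. This step belongs to the 106 steps counted.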